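In `Cl/[C:5]([CH3:4])=[CH:1]/[CH:7]=[O:9]>>Cl[C:5](=[CH2:4])/[CH:1]=[CH:7]\[OH:9]`, the reactant carries a chlorine atom and a methyl group on the alkene carbon C5; C4 is the methyl carbon and H4 one of its hydrogens. The alkene carbon C1 bears the aldehyde group, with C7 as its carbon and O9 as its oxygen. The step drawn here, read from left to right, is a [1,5] sigmatropic shift of hydrogen from a methyl group, cis to the carbonyl group, to the oxygen of an enone or enal, giving a dienol. The reactant is an enal with a chlorine atom at its alkene end, and the product is a chlorinated dienol, with C4 as a methylene end and O9 as a hydroxyl oxygen on C7. On the product side H4-O9 is new, and the H4-C4 bond is gone. C4-C5 rises to a double bond and C1-C7 rises to a double bond; C5-C1 drops to a single bond and C7-O9 drops to a single bond. As drawn, the hydroxyl group and C5 stand cis across C1-C7. The methylene end C4 bears two hydrogens, and C7 bears one. The two reaction energies told here are taken between the reactant and the product, each at its lowest located minimum, as the product side's energy less the reactant side's; throughout this class one molecule becomes another; energies, geometries and harmonic frequencies alike come from B3LYP-D3(BJ)/def2-SVP, gas phase; free energies are for ideal gases at 298.15 K, each species at 1 atm. In electronic energy the reaction energy is 8.5 kcal/mol, in free energy 9.4 kcal/mol: this step's correction comes to +0.9 kcal/mol. The entropy term alone comes to +0.5 kcal/mol: as many molecules leave as entered, and what changes is mostly vibration; beside the entropy term stands +0.4 kcal/mol of zero-point energy and thermal enthalpy. For the 14,077 computed steps of whatever class in which one molecule becomes another, the largest with 26 non-hydrogen atoms, 0.0 kcal/mol is the median correction, and from -1.7 kcal/mol to +2.8 kcal/mol lie four in five; where no class is known, nothing is added to the electronic reaction energy; keep a margin of 2.8 kcal/mol. For the 153 steps counted in this class alone the correction has a median of +1.3 kcal/mol and spans +0.9 kcal/mol to +1.9 kcal/mol in four cases of five; this step lies at the lower end of that range. On a further step of the class the estimate of the reaction energy in free energy is its electronic reaction energy plus 1.3 kcal/mol, give or take 0.6 kcal/mol, that range's farthest reach from its median; a margin here is on the correction alone, not on the reaction energy's own accuracy. Worked on this step, the rule by the count of molecules keeps 8.5 kcal/mol; computed: 9.4 kcal/mol; 0.9 kcal/mol apart, inside the count's margin of 2.8 kcal/mol. Worked with the class's median, 8.5 kcal/mol plus 1.3 kcal/mol comes to 9.8 kcal/mol, 0.4 kcal/mol from the computed 9.4 kcal/mol, inside the class's margin of 0.6 kcal/mol; the nearer estimate is the class's.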